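`COC(=O)[CH:1]=[N+:8]=[N-:5].CC(=O)OC[C:4]#[C:6]C`

Five atoms make up the ring in which the bonds change: C1, N8, N5, C4 and C6. The step as drawn is `COC(=O)[CH:1]=[N+:8]=[N-:5].CC(=O)OC[C:4]#[C:6]C>>COC(=O)[C@H:1]1[N:8]=[N:5][C:4](COC(C)=O)=[C:6]1C`. The step drawn here, read from left to right, is a 1,3-dipolar cycloaddition of a diazo compound to an alkyne.

In the diazo compound `COC(=O)[CH:1]=[N+:8]=[N-:5]`, C1 carries the ester group and one hydrogen and is bonded to N8, which is bonded in turn to the terminal nitrogen N5. The formal charges sit on these two nitrogens, plus on N8 and minus on N5. In the alkyne `C[C:6]#[C:4]COC(C)=O`, C6 and C4 are the two carbons of the triple bond: C6 carries a methyl group, and C4 carries the methylene group that bears the acetate.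

The drawing calls for two new bonds, C1-C6 and N5-C4, so the carbon bearing the methyl group ends up joined to C1, and the carbon bearing the methylene group ends up joined to N5. C1-N8, drawn double on the left, drops to a single bond. C6-C4 is drawn triple on the left and double on the right. No bond of the ester group or of the acetate group is drawn as changing. The product `COC(=O)[C@H]1N=NC(COC(C)=O)=C1C` holds a ring of five atoms.

To follow this case along its path, the conventions have to be stated. For this discussion, the setting, unless another is named: electronic energy, B3LYP-D3(BJ)/def2-SVP, the gas phase, with a barrier measured from the complex of the two partners. Further, the bond orders are of Wiberg's kind, in the IAO basis.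

The atoms to watch are C1 and C6 on one side, N5 and C4 on the other. In the calculation, 3% of the way along the stretch of the path in which the bonds change, the electronic energy at B3LYP-D3(BJ)/def2-SVP in the gas phase lies 16.5 kcal/mol above the complex of the two partners; C1-C6 measures 2.64 Å (bond order 0.06), N5-C4 measures 2.51 Å (0.06).

Where does the transition state lie? The transition state is reached at 36% of the stretch of the path in which the bonds change.

How high is the barrier? The calculation arrives at a 25.2 kcal/mol barrier at B3LYP-D3(BJ)/def2-SVP in the gas phase, in electronic energy, above the complex of the two partners. Beside it stands a 26.6 kcal/mol barrier at ωB97M-V/def2-TZVP//B3LYP-D3(BJ)/def2-SVP in the gas phase, in electronic energy, above the complex of the two partners.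

The shape of this transition state is s-trans: the non-reacting carbonyl group on C1 has its oxygen on the side of its bond to C1 away from the double bond C1-N8.

Is the transition state early or late? At the transition state the two forming bonds stand, on average, at 29% of their change in bond order; under 40% counts as early and over 60% as late, so it is early; the per cent of the stretch measures something else, the place on the way.

The two bonds to read at this place are C1-C6 and N5-C4. Along the computed path, 36% of the way along the stretch of the path in which the bonds change, the electronic energy at B3LYP-D3(BJ)/def2-SVP in the gas phase lies 25.2 kcal/mol above the complex of the two partners; C1-C6 measures 2.26 Å (bond order 0.30), N5-C4 measures 2.19 Å (0.31).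

The point at 36% of that stretch is not the path's end: its energy stands 60.5 kcal/mol above the minimum at the product end of the path. The step as a whole comes to a reaction energy of -35.3 kcal/mol at B3LYP-D3(BJ)/def2-SVP in the gas phase, in electronic energy, between the minima at the two ends of the path.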